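Which bonds have to be made and broken, and between which labelled atoms, is read from the reaction as drawn: `F/[CH:1]=[CH:4]/[CH:7]=[CH2:2].C=CC(=O)[CH:3]=[CH2:5]>>C=CC(=O)[C@H:3]1[C@@H:1](F)[CH:4]=[CH:7][CH2:2][CH2:5]1`. As drawn, from left to right, this step is a Diels-Alder reaction. The left side holds two molecules. The first, `[CH2:2]=[CH:7]/[CH:4]=[CH:1]/F`, is a fluorinated butadiene, a chain of four carbons running C1, C4, C7, C2, with double bonds at C1-C4 and C2-C7; fluorine sits on C1, C2 is a methylene end, and fluorine and the rest of the chain are drawn trans across C1-C4. The second, `C=CC(=O)[CH:3]=[CH2:5]`, is divinyl ketone, a carbonyl carbon bearing two vinyl groups; one of these supplies C3, attached to the carbonyl carbon, and C5, its methylene end. The right side holds one molecule, `C=CC(=O)[C@@H:3]1[CH2:5][CH2:2][CH:7]=[CH:4][C@@H:1]1F`, a substituted cyclohexene. Two new bonds stand there, C2-C5 and C1-C3, and they close a six-membered ring of C1, C4, C7, C2, C5 and C3. No bond breaks outright. C4-C1, C2-C7 and C5-C3 each drop to a single bond, and C7-C4 rises to a double bond. Fluorine on C1 and the carbonyl group on C3 stand on neighbouring ring atoms, and both of these carbons are drawn with a defined configuration. All energies are electronic energies in the gas phase; reaction energies are differences between the separate, relaxed molecules of the two sides; the geometries come from B3LYP-D3(BJ)/def2-SVP and stay the same at both levels. At B3LYP-D3(BJ)/def2-SVP this step's reaction energy is -45.5 kcal/mol; at B3LYP-D3(BJ)/def2-TZVP it is -37.3 kcal/mol: a shift of +8.2 kcal/mol. For this class (4,069 counted steps), shifts run from +5.0 kcal/mol to +8.9 kcal/mol in eight cases of ten, with a median of +7.6 kcal/mol; this step, one of those counted, lies inside that span. On a further step of the class, its reaction energy at B3LYP-D3(BJ)/def2-SVP plus 7.6 kcal/mol stands for the one at B3LYP-D3(BJ)/def2-TZVP, usually to within 2.6 kcal/mol, as far as that span reaches from the median; it is the shift's spread that the margin measures: how near either level comes to the true value is another matter. Worked on this step, -45.5 kcal/mol plus 7.6 kcal/mol makes -37.9 kcal/mol; at B3LYP-D3(BJ)/def2-TZVP the calculation gives -37.3 kcal/mol; the difference, 0.6 kcal/mol, is inside the margin.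

How often such an estimate holds was counted on some computed cases of the class; for further cases it may hold less often.

This step's reaction energy is better taken from ωB97M-V/def2-TZVP, which on the same geometries gives -46.3 kcal/mol.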